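`C[CH:1]1[O:5][C:9](=O)[CH:2]1N`

C2-C9, C1-O5, C1-C2 and C9-O5 are the four bonds to keep an eye on in `C[CH:1]1[O:5][C:9](=O)[CH:2]1N>>C/[CH:1]=[CH:2]\N.O=[C:9]=[O:5]`. The steps classed with this one are steps that start from one molecule, taken from two public data sets and computed anew; they share one pattern of bonds with it: a carbon-carbon bond breaks, a carbon-oxygen bond breaks, a carbon-carbon single bond becomes a double bond and a carbon-oxygen single bond becomes a double bond. The sorting looks at the changing bonds and at which of them share an atom, at nothing beyond in the molecule; the members hold up to 9 non-hydrogen atoms.

The reactant is a lactone with a ring of four atoms, running C1, O5, C9, C2 and back to C1. C1 bears a methyl group and one hydrogen, and it is bonded to the ester oxygen O5. C2 bears an amino group and one hydrogen, and it sits next to the carbonyl carbon. C9 is that carbonyl carbon, with an exocyclic oxygen doubly bonded to it and O5 singly bonded. Two opposite bonds of the ring break: C2-C9, between the amino-bearing carbon and the carbonyl carbon, and C1-O5, between the methyl-bearing carbon and the ester oxygen. C1-C2 rises to a double bond, and C9-O5 rises to a double bond. Two molecules come out of the one ring. One is an alkene, with the methyl group on C1 and the amino group on C2 drawn cis across the new double bond. The other is carbon dioxide, where C9 now bears two doubly bonded oxygens, O5 among them.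

Geometries from B3LYP-D3(BJ)/def2-SVP; on them electronic energies in the gas phase, barriers from the minimum at the reactant end of the path. This step's barrier is 43.3 kcal/mol at M06-2X/def2-TZVP and 42.2 kcal/mol at ωB97M-V/def2-TZVP: it moves by -1.1 kcal/mol. For that change the class's median is -0.9 kcal/mol over 99 steps computed alike; eight of ten lie between -1.5 kcal/mol and +0.7 kcal/mol; this step lies inside that span. The class's median move, -0.9 kcal/mol, is smaller than the allowance, so it is the allowance that counts; take the barrier at M06-2X/def2-TZVP of a next step computed alike and add the median of its class; the barrier at ωB97M-V/def2-TZVP should lie within 1.6 kcal/mol of that: in the class itself that held for eight of ten or more of the steps. Taken as it is, this step's barrier at M06-2X/def2-TZVP misses the one at ωB97M-V/def2-TZVP by 1.1 kcal/mol; with the median added it reads 42.4 kcal/mol and misses by 0.2 kcal/mol: within the allowance. This step is itself among the 99 steps counted.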